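A: Start with the groups on the reacting atoms in `O=[C:7]1[C@H:3]2[CH:8]=[C:10](c3ccccc3)[C@@H:5]([O:1]1)[C:4](Cl)=[CH:2]2>>O=[C:7]=[O:1].Cl[c:4]1[cH:5][c:10](-c2ccccc2)[cH:8][cH:3][cH:2]1`. C5 carries the ring oxygen O1 and one hydrogen, and it is bonded to C10, which bears the phenyl group, and to C4, which bears the chlorine.

B: And the other end of the bridge?

A: C3 carries the carbonyl carbon C7 and one hydrogen, and its ring neighbours are C8 and C2. C8 is double-bonded to C10, and C2 to C4.

B: Which bonds have to go?

A: C3-C7 and C5-O1 break. C7 leaves with both its oxygens as carbon dioxide, and the carbon ring stays behind with the chlorine and the phenyl group. The step drawn here, read from left to right, is a retro-Diels-Alder loss of carbon dioxide from the bicyclic adduct of a 2-pyrone and an alkyne.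

B: What would one expect from the structures alone?

A: The forecaster reasoned that two things would ease the barrier: the leaving molecule would be exceptionally stable, and the ring would already feel part of its aromatic stabilization at the saddle point. The forecaster expected the aromatic ring and the carbon dioxide to make the step downhill, and it thought the phenyl group would add a little through conjugation.

B: Now the calculation. How high is the climb?

A: Barriers are counted from the reactant at its lowest located minimum; unless something else is named they are given in electronic energy, in the gas phase, at ωB97M-V/def2-TZVP//B3LYP-D3(BJ)/def2-SVP. The calculation gives a barrier in electronic energy above the reactant at its lowest located minimum at ωB97M-V/def2-TZVP//B3LYP-D3(BJ)/def2-SVP in the gas phase that comes to 21.0 kcal/mol. The blind forecast of 25.0 kcal/mol for the barrier in electronic energy above the reactant at its lowest located minimum at ωB97M-V/def2-TZVP//B3LYP-D3(BJ)/def2-SVP in the gas phase was 4.0 kcal/mol too high.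

B: And counted from the minimum at the reactant end of the path?

A: That count yields a barrier in electronic energy above the minimum at the reactant end of the path at ωB97M-V/def2-TZVP//B3LYP-D3(BJ)/def2-SVP in the gas phase that comes to 20.8 kcal/mol.

B: What do other levels make of the same saddle point?

A: With the saddle point and the minima on both sides kept as optimised at B3LYP-D3(BJ)/def2-SVP, the barrier in electronic energy above the reactant at its lowest located minimum in the gas phase comes to 16.6 kcal/mol at B3LYP-D3(BJ)/def2-SVP, 21.3 kcal/mol at M06-2X/6-311+G(d,p), 21.8 kcal/mol at ωB97X-D/def2-SVP and 21.0 kcal/mol at ωB97M-V/def2-TZVP.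

B: And the shifts against the level of the geometry?

A: In electronic energy in the gas phase, the change from B3LYP-D3(BJ)/def2-SVP to M06-2X/6-311+G(d,p)//B3LYP-D3(BJ)/def2-SVP raises the barrier, counted from the reactant at its lowest located minimum, by 4.7 kcal/mol. Likewise, in electronic energy in the gas phase, the change from B3LYP-D3(BJ)/def2-SVP to ωB97X-D/def2-SVP//B3LYP-D3(BJ)/def2-SVP raises the barrier, counted from the reactant at its lowest located minimum, by 5.2 kcal/mol.

B: Where does the step lead?

A: The step shows a reaction energy of -47.8 kcal/mol in electronic energy between the minima at the two ends of the path at ωB97M-V/def2-TZVP//B3LYP-D3(BJ)/def2-SVP in the gas phase. A second level gives a reaction energy of -52.0 kcal/mol in electronic energy between the minima at the two ends of the path at B3LYP-D3(BJ)/def2-SVP in the gas phase. The final count gives a reaction energy of -44.6 kcal/mol in electronic energy between the separate, relaxed molecules of the two sides at ωB97M-V/def2-TZVP//B3LYP-D3(BJ)/def2-SVP in the gas phase. The blind forecast of -47.0 kcal/mol for the reaction energy in electronic energy between the separate, relaxed molecules of the two sides at ωB97M-V/def2-TZVP//B3LYP-D3(BJ)/def2-SVP in the gas phase was 2.4 kcal/mol too low.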